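The one bond to be made in `C[C:5](=[O:9])[CH-:3][N+:1]#[C:8]c1ccccn1>>C[c:5]1[o:9][c:8](-c2ccccn2)[n:1][cH:3]1` is C8-O9, and no bond has to break. C3 carries the acetyl group, whose C5 holds O9, and N1 links C3 to C8, which bears the pyridine ring. The chain O9, C5, C3, N1, C8 has two ends that can meet, so a ring of five atoms closes. In the same step, C5-O9 drops to a single bond and C3-C5 rises to a double bond, while C8-N1, drawn triple on the left, becomes a bond of the ring. The formal charges on C3 and N1 are gone on the right.

As drawn, from left to right, this step is a ring closure of a C-acyl nitrile ylide to an oxazole.

How high is the barrier to this closure, how much energy does the whole step release, and how far do these numbers differ from level to level? The saddle point and the minima on both sides were optimised at B3LYP-D3(BJ)/def2-SVP, and every other level in this text is a single point on those geometries.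

What follows is electronic energy at B3LYP-D3(BJ)/def2-SVP in the gas phase wherever nothing else is named, with each barrier counted from the reactant at its lowest located minimum. For the ring closure, the calculation arrives at a barrier in electronic energy above the reactant at its lowest located minimum at B3LYP-D3(BJ)/def2-SVP in the gas phase that comes to 1.1 kcal/mol. The whole step comes with a reaction energy in electronic energy between the separate, relaxed molecules of the two sides at B3LYP-D3(BJ)/def2-SVP in the gas phase that comes to -40.8 kcal/mol.

The other levels follow, one functional after another. What does M06-2X/6-311+G(d,p) give for the same saddle point? Its answer is a barrier in electronic energy above the reactant at its lowest located minimum at M06-2X/6-311+G(d,p)//B3LYP-D3(BJ)/def2-SVP in the gas phase that comes to 2.0 kcal/mol. For the whole step there is a reaction energy in electronic energy between the separate, relaxed molecules of the two sides at M06-2X/6-311+G(d,p)//B3LYP-D3(BJ)/def2-SVP in the gas phase that comes to -46.6 kcal/mol. Set against B3LYP-D3(BJ)/def2-SVP, M06-2X/6-311+G(d,p)//B3LYP-D3(BJ)/def2-SVP moves the barrier, counted from the reactant at its lowest located minimum, by 0.9 kcal/mol, which counts as about the same, both in electronic energy in the gas phase.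

Another basis set comes next. What stands at M06-2X/def2-TZVP? The ring closure now has a barrier in electronic energy above the reactant at its lowest located minimum at M06-2X/def2-TZVP//B3LYP-D3(BJ)/def2-SVP in the gas phase that comes to 2.3 kcal/mol. The step as a whole carries a reaction energy in electronic energy between the separate, relaxed molecules of the two sides at M06-2X/def2-TZVP//B3LYP-D3(BJ)/def2-SVP in the gas phase that comes to -46.6 kcal/mol. Set against B3LYP-D3(BJ)/def2-SVP, M06-2X/def2-TZVP//B3LYP-D3(BJ)/def2-SVP raises the barrier, counted from the reactant at its lowest located minimum, by 1.2 kcal/mol, both in electronic energy in the gas phase.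

Which numbers belong to ωB97X-D/6-311+G(d,p)? The closure meets a barrier in electronic energy above the reactant at its lowest located minimum at ωB97X-D/6-311+G(d,p)//B3LYP-D3(BJ)/def2-SVP in the gas phase that comes to 1.3 kcal/mol. Reactant and oxazole stand apart by a reaction energy in electronic energy between the separate, relaxed molecules of the two sides at ωB97X-D/6-311+G(d,p)//B3LYP-D3(BJ)/def2-SVP in the gas phase that comes to -45.8 kcal/mol. Set against B3LYP-D3(BJ)/def2-SVP, ωB97X-D/6-311+G(d,p)//B3LYP-D3(BJ)/def2-SVP moves the barrier, counted from the reactant at its lowest located minimum, by 0.2 kcal/mol, which counts as about the same, both in electronic energy in the gas phase.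

And ωB97M-V/def2-TZVP? Here the saddle point gives a barrier in electronic energy above the reactant at its lowest located minimum at ωB97M-V/def2-TZVP//B3LYP-D3(BJ)/def2-SVP in the gas phase that comes to 0.6 kcal/mol. The two sides of the step are linked by a reaction energy in electronic energy between the separate, relaxed molecules of the two sides at ωB97M-V/def2-TZVP//B3LYP-D3(BJ)/def2-SVP in the gas phase that comes to -49.1 kcal/mol. Set against B3LYP-D3(BJ)/def2-SVP, ωB97M-V/def2-TZVP//B3LYP-D3(BJ)/def2-SVP moves the barrier, counted from the reactant at its lowest located minimum, by 0.5 kcal/mol, which counts as about the same, both in electronic energy in the gas phase.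

One level remains, PBE0-D3(BJ)/def2-TZVP. What does it say of the closure? On those geometries the closure comes with a barrier in electronic energy above the reactant at its lowest located minimum at PBE0-D3(BJ)/def2-TZVP//B3LYP-D3(BJ)/def2-SVP in the gas phase that comes to 1.4 kcal/mol. For the step from ylide to ring there is a reaction energy in electronic energy between the separate, relaxed molecules of the two sides at PBE0-D3(BJ)/def2-TZVP//B3LYP-D3(BJ)/def2-SVP in the gas phase that comes to -45.6 kcal/mol. Set against B3LYP-D3(BJ)/def2-SVP, PBE0-D3(BJ)/def2-TZVP//B3LYP-D3(BJ)/def2-SVP moves the barrier, counted from the reactant at its lowest located minimum, by 0.3 kcal/mol, which counts as about the same, both in electronic energy in the gas phase.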